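`O=[C:1]1[CH2:7][C:3](c2ccccc2)=[C:9](Cl)[CH2:5][O:2]1`

Look at the ring and ask what sits on each atom. C1 carries the carbonyl oxygen and is bonded to the ring oxygen O2 and to the methylene carbon C7. C7 is joined to C3, which bears the phenyl group. C3 is doubly bonded to C9, which bears the chlorine. C9 is joined to the second methylene carbon C5, and C5 is bonded to O2, which completes a six-membered ring. So you have one methylene group on each side of the ring double bond. Here is the step as drawn: `O=[C:1]1[CH2:7][C:3](c2ccccc2)=[C:9](Cl)[CH2:5][O:2]1>>O=[C:1]=[O:2].Cl[C:9]([C:3](c1ccccc1)=[CH2:7])=[CH2:5]`.

The step drawn here, read from left to right, is a retro-hetero-Diels-Alder loss of carbon dioxide from a 3,6-dihydro-2-pyranone to a diene.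

What can you read across the arrow? C7-C1 breaks and C5-O2 breaks. C7-C3 rises to a double bond, C9-C5 rises to a double bond, and C3-C9 drops to a single bond. O2-C1 gains double-bond character. C1, O2 and the carbonyl oxygen leave as carbon dioxide, while C7, C3, C9 and C5 remain as the chain of the diene, with the phenyl group still on C3 and the chlorine still on C9.

What would you make of this with no number in hand? The forecaster pictured the electrons moving in a closed loop around the ring and expected a single transition state with no intermediate. The forecaster thought the two breaking bonds need not change in step. C5-O2 was thought to be a polar bond whose stretching the carbonyl group would assist. C5 should take on cationic allyl character in that picture. C7-C1 was thought to be a nonpolar bond whose cleavage would leave carbanionic character on C7, which the forecaster mistakenly expected the phenyl group to spread out: such a charge can spread to C9, but not into a group on C3, the middle carbon of the allyl unit. The forecaster concluded that C5-O2 would run ahead and that C7-C1 would follow within the same stage. The forecaster expected a reaction energy close to neutral and a transition state roughly midway along the path. For the climb, the forecaster reasoned that both bonds would have to be largely broken before the gain from the new double bonds and carbon dioxide could be felt. From that the forecaster guessed a figure for the barrier.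

Now walk along the path with the calculation. Energies are given in electronic energy at B3LYP-D3(BJ)/def2-SVP in the gas phase, unless something else is named, and a barrier is counted from the minimum at the reactant end of the path. By bond order is meant the Wiberg bond order in the IAO basis. Keep your eye on the two breaking bonds all the way. At 4% of the stretch of the path in which the bonds change the electronic energy at B3LYP-D3(BJ)/def2-SVP in the gas phase is 14.4 kcal/mol above the minimum at the reactant end of the path, with C7-C1 at 1.53 Å (bond order 0.94), C5-O2 at 1.63 Å (0.83).

Where does the top of the climb lie? The transition state lies at 52% of the stretch of the path in which the bonds change. Turning to that place on the path, the blind forecast that the transition state would be central holds: judged by how far the bond changes have come, the transition state is central. Now look at the same two bonds at the top. At 52% of the stretch of the path in which the bonds change the electronic energy at B3LYP-D3(BJ)/def2-SVP in the gas phase is 38.8 kcal/mol above the minimum at the reactant end of the path, with C7-C1 at 1.72 Å (bond order 0.66), C5-O2 at 2.23 Å (0.26). The step has a barrier in electronic energy above the minimum at the reactant end of the path at B3LYP-D3(BJ)/def2-SVP in the gas phase that comes to 38.8 kcal/mol. Beside it stands a barrier in electronic energy above the minimum at the reactant end of the path at ωB97M-V/def2-TZVP//B3LYP-D3(BJ)/def2-SVP in the gas phase that comes to 45.1 kcal/mol. On the height of that climb, the blind forecast of 38.0 kcal/mol for the barrier in electronic energy above the minimum at the reactant end of the path at B3LYP-D3(BJ)/def2-SVP in the gas phase was 0.8 kcal/mol too low, which counts as a hit.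

Does the path have a resting place on the way? The blind forecast that the path would run in one stage holds: the path has a single stage.

And do the two bonds change together or one after the other? C5-O2 reaches half of its change at 38% of the stretch of the path in which the bonds change, while C7-C1 reaches half of its change at 64% of that stretch. At the transition state, C7-C1 is less advanced than C5-O2. The blind forecast that C5-O2 would change before C7-C1 along the path holds: along the path C7-C1 lags behind C5-O2.

Now go to the far side of the stretch and take the same two bonds once more. At 96% of the stretch of the path in which the bonds change the electronic energy at B3LYP-D3(BJ)/def2-SVP in the gas phase is 19.2 kcal/mol above the minimum at the reactant end of the path, with C7-C1 at 2.30 Å (bond order 0.10), C5-O2 at 2.53 Å (0.02). The point at 96% of that stretch is not the path's end: its energy stands 21.0 kcal/mol above the minimum at the product end of the path. The step as drawn carries a reaction energy of -1.8 kcal/mol in electronic energy between the minima at the two ends of the path at B3LYP-D3(BJ)/def2-SVP in the gas phase.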